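The forecaster thought of a ring closure as soon as it saw the two structures. I retrace that thought, then I check it.

The structures come before anything else. Partner A is `C[C:4]#[N+:1][O-:5]`, which bears N1, C4 and O5, and partner B is `O=C1[CH:8]=[CH:7]C(=O)C(F)=C1`, which bears C7 and C8. Partner A is a chain: a methyl group, then C4, then N1, then O5, with a formal plus on N1 and a formal minus on O5. Partner B is a six-membered ring with two carbonyl groups and a fluorine on one of its ring double bonds. C7 and C8 make up the other ring double bond, and each carries one hydrogen. The whole change reads `C[C:4]#[N+:1][O-:5].O=C1C=C(F)C(=O)[CH:7]=[CH:8]1>>C[C:4]1=[N:1][O:5][C@H:7]2C(=O)C(F)=CC(=O)[C@@H:8]12`. C4-C8 forms. O5-C7 forms. The reacting atoms are C4, N1, O5, C7 and C8. I commit to that list and move on.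

Now the forecaster's reasoning. The forecaster pictured both new bonds closing in a single kinetic step, with no intermediate expected. The forecaster judged partner B to be strongly electron-poor, since both ring carbons sit next to a carbonyl group and the fluorine was thought to withdraw further. The forecaster mistakenly assumed that C4 is the nucleophilic end of partner A, though in a nitrile oxide that end is the oxygen. It reasoned that the carbon-carbon contact should therefore be the shorter one at the saddle point, and that the oxygen-carbon contact should stay longer. The forecaster argued that such an activated partner and a strongly exothermic change should give a low barrier from the complex. It reasoned that the saddle point should come early, with both new bonds expected to be long against their final lengths.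

That is the forecast. I turn to the computed geometry and take the carbon-carbon contact. The optimised saddle point has a C4-C8 distance of 2.13 Å at the transition state. The forecast of 2.12 Å for C4-C8 is 0.01 Å shorter than the calculated value and counts as a hit. For scale, the finished ring has a C4-C8 distance of 1.53 Å at the product end of the path.

Then the oxygen end. Here the structure shows an O5-C7 distance of 2.24 Å at the transition state. On this length, the forecast of 2.42 Å for O5-C7 is 0.18 Å longer than the calculated value. The closed ring ends with an O5-C7 distance of 1.45 Å at the product end of the path.

How far have the bonds come? I need a definition: by bond order is meant the Wiberg bond order in the IAO basis, by charge the IAO charge, at B3LYP-D3(BJ)/def2-SVP. With that in hand, C4-C8 has made 35% of its change in bond order at the transition state, and O5-C7 has made 27% of its change in bond order. Across the pair, the two forming bonds have made 31% of their change in bond order on average. As for where the saddle point sits, the blind forecast that the transition state would be early holds: this is an early transition state.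

I also want the cost of bending each partner into shape. A convention comes before any energy: unless something else is named, an energy here is an electronic energy at ωB97M-V/def2-TZVP on geometries from B3LYP-D3(BJ)/def2-SVP in the gas phase, and a barrier is counted from the complex of the two partners. For the bookkeeping, the 20.1 kcal/mol of electronic energy to distort partner A, the 5.2 kcal/mol of electronic energy to distort partner B and the electronic interaction energy of -22.6 kcal/mol between them add up to the barrier of 2.7 kcal/mol in electronic energy above the separated molecules at B3LYP-D3(BJ)/def2-SVP in the gas phase.

What remains is the height of the climb from the complex. The calculation finds a 15.8 kcal/mol barrier in electronic energy above the complex of the two partners at ωB97M-V/def2-TZVP//B3LYP-D3(BJ)/def2-SVP in the gas phase. The blind forecast of 10.5 kcal/mol for the barrier in electronic energy above the complex of the two partners at ωB97M-V/def2-TZVP//B3LYP-D3(BJ)/def2-SVP in the gas phase lies 5.3 kcal/mol under the calculated value.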